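Both paths begin with the same kind of ring: five atoms, one of them the sulfur of a sulfonyl group, with a phenyl group on a ring carbon and a difluoromethyl group on the ring alkene. The ring is written `O=S1(=O)CC(C(F)F)=C[C@@H]1c1ccccc1` for the E-alkene path and `O=S1(=O)CC(C(F)F)=C[C@H]1c1ccccc1` for the Z-alkene path. These are mirror images, and either enantiomer can take either path. On both paths sulfur dioxide, `O=S=O`, leaves and a diene stays behind. What differs is that diene: `C=C(/C=C/c1ccccc1)C(F)F` on one path and `C=C(/C=C\c1ccccc1)C(F)F` on the other.

With the atoms numbered, the E-alkene path is `O=[S:8]1(=O)[CH2:4][C:7](C(F)F)=[CH:5][C@@H:6]1c1ccccc1>>O=[S:8]=O.FC(F)[C:7](=[CH2:4])/[CH:5]=[CH:6]/c1ccccc1` and the Z-alkene path is `O=[S:8]1(=O)[CH2:4][C:7](C(F)F)=[CH:5][C@H:6]1c1ccccc1>>O=[S:8]=O.FC(F)[C:7](=[CH2:4])/[CH:5]=[CH:6]\c1ccccc1`. S8 is bonded to C4, a methylene carbon, and to C6, the carbon with the phenyl group. C7 carries the difluoromethyl group and is doubly bonded to C5. Two bonds break, C4-S8 and C6-S8. C4-C7 rises to a double bond, C5-C6 rises to a double bond, and C7-C5 drops to a single bond. Sulfur keeps its two oxygens. The carbons that lose sulfur become the two ends of the diene: C4 the methylene end, C6 the end with the phenyl group.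

This list of bonds is the same on both paths. The difference lies at the new C5-C6 double bond, which is E on one path and Z on the other.

That leaves three things open. How far has each carbon-sulfur bond stretched at each transition state? How high is each barrier above the ring? And what sets the two transition states apart?

By bond order is meant the Wiberg bond order in the IAO basis, by charge the IAO charge, at B3LYP-D3(BJ)/def2-SVP.

Start with the E-alkene path. Its transition state has 2.09 Å for C4-S8 and 2.49 Å for C6-S8 at the E-alkene transition state. Which of the two carbon-sulfur bonds has come further? At the E-alkene transition state, C4-S8 is less advanced than C6-S8.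

Now the Z-alkene path. Its transition state has 2.20 Å for C4-S8 and 2.53 Å for C6-S8 at the Z-alkene transition state. Where do these saddle points stand between the ring and the products? The transition state is central in both paths.

With both geometries in hand, the energies come next. Unless something else is named, an energy here is an electronic energy at ωB97M-V/def2-TZVP on geometries from B3LYP-D3(BJ)/def2-SVP in the gas phase, and a barrier is counted from the reactant at its lowest located minimum. In the calculation, going from the Z-alkene path to the E-alkene path lowers the barrier in electronic energy above the reactant at its lowest located minimum at ωB97M-V/def2-TZVP//B3LYP-D3(BJ)/def2-SVP in the gas phase by 5.2 kcal/mol, from 34.4 kcal/mol to 29.2 kcal/mol. The E-alkene path is favoured over the Z-alkene path, of the paths computed.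

Now the far side of the step, with sulfur dioxide and the diene apart from each other. The reaction energy in electronic energy between the separate, relaxed molecules of the two sides at ωB97M-V/def2-TZVP//B3LYP-D3(BJ)/def2-SVP in the gas phase on the E-alkene path, 14.4 kcal/mol, is lower than that on the Z-alkene path, 18.5 kcal/mol.

What differs at the two transition states? Begin with the bond to the methylene carbon. C4-S8 at the E-alkene transition state, 2.09 Å, is shorter than that bond at the Z-alkene transition state, 2.20 Å. The bond to the carbon with the phenyl group comes next: C6-S8 at the Z-alkene transition state, 2.53 Å, is longer than that bond at the E-alkene transition state, 2.49 Å.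

Take the charges on the atoms of those two bonds in turn. At the methylene carbon, the charge on C4 at the Z-alkene transition state, -0.34 e, is more positive than that at the E-alkene transition state, -0.37 e. At the carbon with the phenyl group, the charge on C6 at the Z-alkene transition state, -0.14 e, and that at the E-alkene transition state, -0.14 e, are about the same. At sulfur, the charge on S8 at the Z-alkene transition state, 1.49 e, is more negative than that at the E-alkene transition state, 1.53 e.

And the C4-S8 distance at the transition state: does it go along with the barrier here?

In this pair the lower barrier in electronic energy above the reactant at its lowest located minimum at ωB97M-V/def2-TZVP//B3LYP-D3(BJ)/def2-SVP in the gas phase goes with the shorter C4-S8 distance at the transition state.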